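How does `O=[C:4]=[C:8](F)F` add to `[CH:9]#[C:6]CCOC`, and which way round does the new ring close?

Start with the bonds that have to be made and broken. In the molecule with the fluorines, C4 is the carbonyl carbon and C8 is the carbon bearing both fluorines. In the alkyne, C6 carries the chain with the methoxy group at its end, and C9 carries hydrogen. C4 has to bond to one alkyne carbon and C8 to the other, and that is the fork. On the substituted carbon to carbonyl carbon path, `O=[C:4]=[C:8](F)F.COCC[C:6]#[CH:9]>>COCC[C:6]1=[CH:9][C:8](F)(F)[C:4]1=O`, C4-C6 forms and C8-C9 forms, leading to `COCCC1=CC(F)(F)C1=O`. On the unsubstituted carbon to carbonyl carbon path, `O=[C:4]=[C:8](F)F.COCC[C:6]#[CH:9]>>COCC[C:6]1=[CH:9][C:4](=O)[C:8]1(F)F`, C4-C9 forms and C8-C6 forms, leading to `COCC[C:6]1=[CH:9][C:4](=O)[C:8]1(F)F`. No bond breaks on either path: C8-C4 drops to a single bond, and the triple bond between C6 and C9 drops to a double bond. Each product holds a ring of four carbons.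

We will need one convention for the bonds: the bond orders are of Wiberg's kind, in the IAO basis, at B3LYP-D3(BJ)/def2-SVP. With that in hand, here is what stays open. How far has each new bond come when the system reaches the saddle point? Does one new bond run ahead of its partner? And how high is each barrier?

Take the path that joins C4 to C6. The optimised structure has 2.71 Å for C8-C9 and 1.93 Å for C4-C6 at the transition state of the substituted carbon to carbonyl carbon path. In bond order, C4-C6 has covered 35% of the way to its product bond order, and C8-C9 has covered 10% of the way to its product bond order.

Now the path that joins C4 to C9. Its saddle point has 2.81 Å for C8-C6 and 2.00 Å for C4-C9 at the transition state of the unsubstituted carbon to carbonyl carbon path. Here C4-C9 has covered 31% of the way to its product bond order, and C8-C6 has covered 7% of the way to its product bond order.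

Next we turn to energies, and a word on how they are counted: here the level is ωB97M-V/def2-TZVP//B3LYP-D3(BJ)/def2-SVP in the gas phase, energies are told in electronic energy and a barrier is measured from the separated molecules, save where something else is named. For the two barriers, from the unsubstituted carbon to carbonyl carbon path to the substituted carbon to carbonyl carbon path the barrier in electronic energy above the separated molecules at ωB97M-V/def2-TZVP//B3LYP-D3(BJ)/def2-SVP in the gas phase goes up by 1.6 kcal/mol, from 6.6 kcal/mol to 8.2 kcal/mol. On these barriers, the unsubstituted carbon to carbonyl carbon path is favoured over the substituted carbon to carbonyl carbon path, of the paths computed.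

What sets the two transition states apart? Begin with the new bonds inside each one. Which of the pair has come further on each path? C4-C6 is further along than C8-C9 at the transition state of the substituted carbon to carbonyl carbon path, and C4-C9 is further along than C8-C6 at the transition state of the unsubstituted carbon to carbonyl carbon path.

Where along the whole path do the two saddle points stand? The transition state is early in both paths.

And what about the two products? The reaction energy in electronic energy between the separate, relaxed molecules of the two sides at ωB97M-V/def2-TZVP//B3LYP-D3(BJ)/def2-SVP in the gas phase on the unsubstituted carbon to carbonyl carbon path, -73.6 kcal/mol, and that on the substituted carbon to carbonyl carbon path, -73.9 kcal/mol, are about the same.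

Finally, the barrier in electronic energy above the separated molecules at B3LYP-D3(BJ)/def2-SVP in the gas phase on the substituted carbon to carbonyl carbon path, 3.5 kcal/mol, is higher than that on the unsubstituted carbon to carbonyl carbon path, 0.8 kcal/mol.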